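In `c1(CN(CCCC)C(Nc2ccccc2)=S)[c:8](c(cc(Br)c1)Br)[O-:5].C[CH2:7][Br:2]>>C(CC)CN(Cc1[c:8]([O:5][CH2:7]C)c(Br)cc(c1)Br)C(=S)Nc1ccccc1.[Br-:2]`, the bond O5-C7 forms and the bond C7-Br2 breaks. The drawing shows a displacement of halide from an alkyl halide by an aryloxide. Both bonds meet at C7, a methylene carbon of the bromoethane that also carries a methyl group. In the substrate, O5 bears the formal negative charge and is bonded to the ring carbon C8. One ring neighbour of C8 holds a bromine atom and the other holds a methylene group, while a second bromine atom stands on the ring carbon opposite C8. That methylene group links the ring to a nitrogen that also carries a butyl chain and a thiocarbonyl group, and a second nitrogen on the thiocarbonyl group bears a phenyl ring. The formal negative charge stands on O5 in the reactants and on Br2 in the products, where O5 is bonded to both C8 and C7. How long are the two bonds at C7 in the transition state? The optimised saddle point shows lengths of 1.94 Å for O5-C7 and 2.61 Å for C7-Br2 in the transition state. Beside these stand C7-Br2 at 1.97 Å in the path's first minimum and O5-C7 at 1.47 Å at the product end of the path. What bond orders do the two bonds have in that structure? Here the charges and the Wiberg bond orders were taken from GFN2-xTB. The calculation assigns O5-C7 with a bond order of 0.38 in the transition state and C7-Br2 with a bond order of 0.44. The bond C8-O5 is drawn as a single bond on both sides of the reaction. What is its bond order at the transition state? The computed structure carries C8-O5 with a bond order of 1.25. Which partner gives electrons to the other? The substrate has given up charge at the transition state, and the bromoethane has taken up charge at the saddle point. How large is the barrier, and where does the step end? Both geometries and energies stem from a neural network potential named OrbMol v2. Barriers count from the isolated molecules, as gas-phase free energy (low modes after Grimme, 298 K, 1 atm), except where stated. The step has a barrier that comes to 28.1 kcal/mol. The reaction as drawn has a 19.8 kcal/mol reaction energy between the separated, relaxed molecules of both sides. One starting conformer underlies the barrier. The potential approximates ωB97M-V with def2-TZVPD. The uphill reaction energy belongs to the gas phase, where nothing solvates the small halide ion; in a polar solvent such an alkylation as a rule runs downhill.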